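Look at what is drawn around the reacting atoms: `C/C(Cl)=[C:3](/[NH+:6](C)C)[O-:4].[OH2:5]>>C/C(Cl)=[C:3](/[N:6](C)C)[OH:4].[OH2:5]`. N6 carries two methyl groups, the hydrogen H6 and a positive formal charge. C3 holds N6 and O4, and O4 carries a negative formal charge. C3 is double-bonded to a carbon bearing a chlorine and a methyl group. The partner is one water molecule, with O5 and its hydrogen H5. Two bonds must form, H6-O5 and O4-H5, and two must break, H6-N6 and O5-H5. In the product both formal charges are gone, and the former H6 sits on O5.

The step drawn here, read from left to right, is a proton transfer step of an addition of a nitrogen nucleophile to a heterocumulene (the proton moves in the zwitterion over one relay molecule).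

What does a sceptic need to know before trusting any figure for this step? How high is the saddle point above the separated molecules? And when somebody says "the barrier", which energy is meant: does one number stand for every kind?

What has to be fixed is the convention: here the level is ωB97M-V/def2-TZVP//B3LYP-D3(BJ)/ma-def2-SVP (with p functions on hydrogen) in a conductor-like polarizable continuum model of water, energies are told in electronic energy and a barrier is measured from the separated molecules, save where something else is named; the geometries were optimised in that medium too. The saddle point carries a 6.5 kcal/mol barrier in electronic energy above the separated molecules at ωB97M-V/def2-TZVP//B3LYP-D3(BJ)/ma-def2-SVP (with p functions on hydrogen) in a conductor-like polarizable continuum model of water.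

What happens once zero-point motion enters? The step then has a 5.0 kcal/mol barrier in electronic energy with zero-point energy above the separated molecules at ωB97M-V/def2-TZVP//B3LYP-D3(BJ)/ma-def2-SVP (with p functions on hydrogen) in a conductor-like polarizable continuum model of water. And with the thermal terms of enthalpy? The calculation places the step at a 3.6 kcal/mol barrier in enthalpy above the separated molecules at ωB97M-V/def2-TZVP//B3LYP-D3(BJ)/ma-def2-SVP (with p functions on hydrogen) in a conductor-like polarizable continuum model of water.

The free energy of activation is the free energy of the saddle point minus that of the separated molecules, the quantity that enters the rate of the step. Which figure belongs to it? The harmonic treatment comes to a 15.0 kcal/mol barrier in free energy (harmonic, 1 atm) above the separated molecules at ωB97M-V/def2-TZVP//B3LYP-D3(BJ)/ma-def2-SVP (with p functions on hydrogen) in a conductor-like polarizable continuum model of water. Do the low modes change that figure? The treatment after Grimme comes to a 15.0 kcal/mol barrier in free energy (low modes after Grimme, 1 atm) above the separated molecules at ωB97M-V/def2-TZVP//B3LYP-D3(BJ)/ma-def2-SVP (with p functions on hydrogen) in a conductor-like polarizable continuum model of water.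

Does the standard state matter? The harmonic treatment on the other standard state yields a 13.1 kcal/mol barrier in free energy (harmonic, 1 M) above the separated molecules at ωB97M-V/def2-TZVP//B3LYP-D3(BJ)/ma-def2-SVP (with p functions on hydrogen) in a conductor-like polarizable continuum model of water. The treatment after Grimme on that standard state yields a 13.1 kcal/mol barrier in free energy (low modes after Grimme, 1 M) above the separated molecules at ωB97M-V/def2-TZVP//B3LYP-D3(BJ)/ma-def2-SVP (with p functions on hydrogen) in a conductor-like polarizable continuum model of water.

Where does the step lead, then? The step shows a reaction energy of -3.3 kcal/mol in electronic energy between the minima at the two ends of the path at ωB97M-V/def2-TZVP//B3LYP-D3(BJ)/ma-def2-SVP (with p functions on hydrogen) in a conductor-like polarizable continuum model of water. The path has a reaction energy of -1.5 kcal/mol in electronic energy between the minima at the two ends of the path at B3LYP-D3(BJ)/ma-def2-SVP (with p functions on hydrogen) in a conductor-like polarizable continuum model of water.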